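Note to self, groups first, straight off the drawing of `Clc1ccc([C@@H:4]2[CH2:7][CH:9]=[N:5]2)cc1>>Clc1ccc(/[CH:4]=[N:5]/[CH:9]=[CH2:7])cc1`: C4 carries a para-chlorophenyl group and one hydrogen, C7 is a methylene with two hydrogens, C9 carries one hydrogen, and N5 carries no hydrogen and no substituent. As drawn, from left to right, this step is a four-electron ring opening of a 1-azetine.

Reactant: a four-membered ring made of C4, C7, C9 and N5. Going round it, C4 is joined to C7, C7 to C9, C9 to N5, and N5 back to C4. Three of these ring bonds are drawn single; the double bond lies between C9 and N5. So C4 and C9 are opposite corners of the ring, and C7 and N5 are the other two corners. C4 is a stereocentre, drawn with a defined configuration, with four different things on it: the aryl group, the hydrogen, C7 and N5. The benzene ring is attached to C4 through one ring carbon, and chlorine stands on the carbon para to that one.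

Worth remembering: all four ring bonds change, and each one is in the list of what happens. C7-C4 breaks. C7-C9 rises to a double bond. N5-C4 rises to a double bond. C9-N5 drops to a single bond. The hydrogens stay on the atoms that carried them in the reactant, and the chlorine and the benzene ring keep all their drawn bonds.

New in the product: an open chain with two double bonds linked through N5 and C9, a terminal methylene at C7, and a C4 that has stopped being a stereocentre. Its aryl group and C9 are drawn trans across the N5-C4 double bond.

B3LYP-D3(BJ)/def2-SVP for energies, geometries and harmonic frequencies alike, an ideal gas at 298.15 K and 1 atm; in this class one molecule passes through the saddle point, and barriers count from the reactant at its lowest located minimum. Added here are the changes in zero-point energy and thermal enthalpy and the entropy term, which is minus the temperature times the change in entropy. 25.7 kcal/mol in electronic energy, 24.7 kcal/mol in free energy: a correction of -1.0 kcal/mol. In the 329 reactions counted for this class the median correction is -1.6 kcal/mol, four in five from -2.4 kcal/mol to -1.1 kcal/mol; here it lies over that range. For a further reaction of the class: its electronic barrier less 1.6 kcal/mol, margin 0.8 kcal/mol: enough in at least four of five counted reactions. Here: 25.7 kcal/mol less 1.6 kcal/mol leaves 24.1 kcal/mol, against 24.7 kcal/mol computed: 0.6 kcal/mol apart, inside the margin; the margin is the longer of that range's two sides from the median, so a reaction beyond the end nearer the median can still lie inside it.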